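On seeing `C=[CH:6][CH:9](N)[CH:3](O)[CH:7]=O` and its two fragments, `N/[CH:9]=[CH:3]/O` and `C=[CH:6][CH:7]=O`, the forecaster thought of a four-centre rearrangement that hands the formyl group from one carbon to another. The drawn structures support the bookkeeping. C7 is the aldehyde carbon and is bonded to C3, which carries the hydroxyl group. C9 carries the amino group and is bonded to the vinyl carbon C6. In the step C3-C7 breaks, C9-C6 breaks, and C7-C6 forms, while C3-C9 rises to a double bond. The four reacting carbons close a ring of four atoms at the saddle point.

The forecaster reasoned that a four-membered cyclic arrangement of this kind would offer poor orbital overlap. It reasoned further that the amino and hydroxyl groups would stabilise the developing double bond and any positive character on their carbons, and that the carbonyl group and the terminal methylene would take up negative or radical character. Even with that help the forecaster expected a large barrier, since it thought that bond breaking would outweigh bond making. For the geometry, the forecaster argued that bond formation should trail cleavage in a fragmentation, so that the new bond should still be long at the saddle point. The bond from C9 to the vinyl carbon was expected to be clearly stretched. The forecaster judged that making and breaking would both be about midway, and it concluded that the transition state would lie centrally on the path.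

The geometry of the calculated saddle point can be taken up next. The calculation gives C7-C6 at 1.79 Å and C3-C7 at 1.56 Å and C9-C6 at 2.05 Å at the transition state. For reference, the calculation gives a C9-C6 distance of 1.51 Å at the reactant end of the path and a C3-C7 distance of 1.52 Å, and the new bond ends as a C7-C6 distance of 1.48 Å at the product end of the path.

How far each bond has travelled is a question of bond orders; here charges are IAO charges and bond orders are Wiberg bond orders in the IAO basis, at B3LYP-D3(BJ)/def2-SVP. The calculation gives C7-C6 with a bond order of 0.61 at the transition state, C9-C6 with a bond order of 0.40 and C3-C7 with a bond order of 0.89. Expressed as progress, C7-C6 has covered 57% of the way to its product bond order, and C9-C6 has covered 60% of the way to its product bond order. For the remaining bond of the aldehyde carbon, C3-C7 has covered 9% of the way to its product bond order. On the sequence, along the path C7-C6 changes before C3-C7, and along the path C3-C7 lags behind C9-C6. The forecaster's guess that bond formation would trail cleavage therefore does not hold for the breaking of C3-C7. As an average, the three forming and breaking bonds have made 42% of their change in bond order on average at the transition state, and along the path the bonds change in one stage.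

The charges at the four ring carbons can be read alongside. The calculation gives C6 with a charge of -0.16 e at the reactant end of the path and C6 with a charge of -0.22 e at the transition state. At the amine-bearing carbon it gives C9 with a charge of 0.00 e at the reactant end of the path and C9 with a charge of 0.09 e at the transition state.

The energies come next, and a convention is needed: energies are given in electronic energy at ωB97M-V/def2-TZVP//B3LYP-D3(BJ)/def2-SVP in the gas phase, unless something else is named, and a barrier is counted from the minimum at the reactant end of the path. The calculation gives a barrier of 60.0 kcal/mol in electronic energy above the minimum at the reactant end of the path at ωB97M-V/def2-TZVP//B3LYP-D3(BJ)/def2-SVP in the gas phase. The dependence on the functional can be stated on the same structure: on this one geometry the barrier in electronic energy above the minimum at the reactant end of the path in the gas phase comes to 55.1 kcal/mol at B3LYP-D3(BJ)/def2-SVP, 59.4 kcal/mol at M06-2X/def2-TZVP and 60.0 kcal/mol at ωB97M-V/def2-TZVP. For the fragmentation as a whole the calculation gives a reaction energy of 15.4 kcal/mol in electronic energy between the minima at the two ends of the path at ωB97M-V/def2-TZVP//B3LYP-D3(BJ)/def2-SVP in the gas phase.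

The items of the forecast can now be taken one by one. On the height of the saddle point, the blind forecast of 56.0 kcal/mol for the barrier in electronic energy above the minimum at the reactant end of the path at ωB97M-V/def2-TZVP//B3LYP-D3(BJ)/def2-SVP in the gas phase came out 4.0 kcal/mol too low. On the new bond, the blind forecast of 2.20 Å for C7-C6 at the transition state came out 0.41 Å too long. On the bond to the vinyl carbon, the forecast of 2.12 Å for C9-C6 came out 0.07 Å too long, which counts as a hit. On the position along the path, the blind forecast that the transition state would be central holds: this is a central transition state.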